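`COC(=O)[CH:5]=[N+:8]=[N-:2].c1coc([C:6]#[CH:4])n1>>COC(=O)[C@H:5]1[N:8]=[N:2][C:6](c2ncco2)=[CH:4]1`

`CC(=O)[CH:5]=[N+:8]=[N-:2].c1coc([C:6]#[CH:4])n1>>CC(=O)[C@@H:5]1[N:8]=[N:2][C:6](c2ncco2)=[CH:4]1`

The two reactions drawn here belong to one class: read from left to right, each is a 1,3-dipolar cycloaddition of a diazo compound to an alkyne.

One group separates the two structures: C5 carries a methoxycarbonyl group in the methoxycarbonyl member and an acetyl group in the acetyl member. Each of these groups is joined to C5 through its carbonyl carbon, and that carbon bears a methoxy group in the methoxycarbonyl member and a methyl group in the acetyl member. Each diazo compound holds a chain of three atoms, C5, N8 and N2, with a formal positive charge on N8 and a formal negative charge on N2; C5 also bears one hydrogen. The partner is the same in both members: a terminal alkyne in which C4 bears a hydrogen and C6 is bonded to an oxazole ring, at the ring carbon between its oxygen and its nitrogen. In both members two bonds form, C5-C4 and N2-C6, and no drawn bond breaks. C5-N8 drops to a single bond, and C4-C6, a triple bond in the alkyne, is a double bond in the product. The changed group stands on C5, an atom that gains a bond. Each product is a ring of five atoms, C5, N8, N2, C6 and C4, in which C5 is a saturated carbon bearing one hydrogen and the changed group, and C6 bears the oxazole ring.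

A gap is called only where it is larger than 1.0 kcal/mol; each structure is optimised at B3LYP-D3(BJ)/def2-SVP, and the harmonic frequencies are computed on it at the same level; the barriers are given at B3LYP-D3(BJ)/def2-SVP, in the gas phase, all of them; both members' barriers are counted from the separated molecules; 298.15 K and 1 atm, ideal gas, are the conditions of the free energies; two freely moving molecules have become one body at the saddle point, which trades translation and rotation for vibration, and the free energy counts this trade where the electronic energy does not.

The methoxycarbonyl member's barrier stands at 13.9 kcal/mol and the acetyl member's at 13.2 kcal/mol in electronic energy: the two lie 0.7 kcal/mol apart, too close to call.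

In free energy the barrier is 26.0 kcal/mol for the methoxycarbonyl member and 24.8 kcal/mol for the acetyl member; the acetyl member's is the lower by 1.2 kcal/mol.

From electronic energy to free energy the methoxycarbonyl member's barrier moves by +12.1 kcal/mol and the acetyl member's by +11.6 kcal/mol; the gap between the two, counted as the acetyl member's barrier less the methoxycarbonyl member's, changes from -0.7 kcal/mol to -1.2 kcal/mol, by 0.5 kcal/mol.

For the 327 pairs counted in this class, which 313 reactions make up, a gap moves by 0.6 kcal/mol in the median where a barrier moves by 12.8 kcal/mol (sizes alone), and by 1.1 kcal/mol or less in eight pairs of ten; of the 226 pairs whose gap is called in electronic energy, the order in free energy is the same in 196, the reverse in none and too close to call in 30; this pair is among those counted.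

If a further pair of this class is in question, what the gap is in electronic energy serves as the estimate in free energy, and eight of ten stay within 1.1 kcal/mol of that; a barrier by itself moves by 12.8 kcal/mol in the median, at least twice as far as a gap (0.6 kcal/mol); what is counted is what the change of the kind of energy does to a pair's gap, not the error of the harmonic treatment.

The gap of this pair moves by 0.5 kcal/mol, which lies within the 1.1 kcal/mol that covers eight cases of ten; the order of the two is too close to call in electronic energy and called in free energy, with the acetyl member the lower.

How often such an estimate holds was counted on some computed cases of the class; for further cases it may hold less often.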